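What sits on the reacting atoms? The reaction as drawn is `CCc1cccc([C:2]#[N+:3][S-:5])c1.Cl[C:4]#[CH:6]>>CCc1cccc(-[c:2]2[n:3][s:5][c:4](Cl)[cH:6]2)c1`. C2 carries the aryl ring with its ethyl group and is joined to N3, and N3 is joined to S5, which ends the chain. On the other partner, C4 bears the chlorine and C6 bears a hydrogen. As drawn, from left to right, this step is a 1,3-dipolar cycloaddition of a nitrile sulfide to an alkyne. What must change can be read off too: C2-C6 forms and S5-C4 forms. The product carries a five-membered ring with sulfur and nitrogen side by side.

What could be expected from this alone? The forecaster reasoned that a fleeting high-energy dipole and a small willing alkyne should meet over a low barrier. The forecaster thought that trading two pi bonds for two sigma bonds and a new ring should give a large driving force from an unstable dipole.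

A claim about a barrier needs a yardstick, so that has to be fixed next. Barriers are counted from the separated molecules; unless something else is named they are given in electronic energy, in the gas phase, at ωB97M-V/def2-TZVP//B3LYP-D3(BJ)/def2-SVP. On that yardstick the calculation gives a 12.3 kcal/mol barrier in electronic energy above the separated molecules at ωB97M-V/def2-TZVP//B3LYP-D3(BJ)/def2-SVP in the gas phase. The blind forecast of 15.0 kcal/mol for the barrier in electronic energy above the separated molecules at ωB97M-V/def2-TZVP//B3LYP-D3(BJ)/def2-SVP in the gas phase came out 2.7 kcal/mol too high.

Does that figure stay put once vibrations count? The zero-point term is the first test, and its result is a 12.6 kcal/mol barrier in electronic energy with zero-point energy above the separated molecules at ωB97M-V/def2-TZVP//B3LYP-D3(BJ)/def2-SVP in the gas phase. Enthalpy is the next test, and here the figure is a 12.2 kcal/mol barrier in enthalpy above the separated molecules at ωB97M-V/def2-TZVP//B3LYP-D3(BJ)/def2-SVP in the gas phase. Going from electronic energy to enthalpy at B3LYP-D3(BJ)/def2-SVP in the gas phase moves the barrier, counted from the separated molecules, by 0.1 kcal/mol, which counts as about the same.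

Free energy is where a sceptic should look hardest. The harmonic treatment delivers a 23.1 kcal/mol barrier in free energy (harmonic, 1 atm) above the separated molecules at ωB97M-V/def2-TZVP//B3LYP-D3(BJ)/def2-SVP in the gas phase. Going from electronic energy to free energy (harmonic, 1 atm) at B3LYP-D3(BJ)/def2-SVP in the gas phase raises the barrier, counted from the separated molecules, by 10.8 kcal/mol. That figure treats every soft vibration as an oscillator. What happens when those modes are handled differently? In the treatment of low modes after Grimme, each vibration's entropy lies between that of a harmonic oscillator and that of a free rotor, the softer the vibration the closer to the rotor, while zero-point energy and enthalpy stay harmonic. With that treatment the calculation arrives at a 23.9 kcal/mol barrier in free energy (low modes after Grimme, 1 atm) above the separated molecules at ωB97M-V/def2-TZVP//B3LYP-D3(BJ)/def2-SVP in the gas phase.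

One choice remains to be tested, the standard state. Harmonic modes now yield a 21.2 kcal/mol barrier in free energy (harmonic, 1 M) above the separated molecules at ωB97M-V/def2-TZVP//B3LYP-D3(BJ)/def2-SVP in the gas phase. The low-mode route ends at a 22.0 kcal/mol barrier in free energy (low modes after Grimme, 1 M) above the separated molecules at ωB97M-V/def2-TZVP//B3LYP-D3(BJ)/def2-SVP in the gas phase.

Where does the step lead? The geometry level reports a -78.7 kcal/mol reaction energy in electronic energy between the minima at the two ends of the path at B3LYP-D3(BJ)/def2-SVP in the gas phase. Next comes a -86.3 kcal/mol reaction energy in electronic energy between the minima at the two ends of the path at ωB97M-V/def2-TZVP//B3LYP-D3(BJ)/def2-SVP in the gas phase. The last figure is a -90.1 kcal/mol reaction energy in electronic energy between the separate, relaxed molecules of the two sides at ωB97M-V/def2-TZVP//B3LYP-D3(BJ)/def2-SVP in the gas phase. The blind forecast of -66.0 kcal/mol for the reaction energy in electronic energy between the separate, relaxed molecules of the two sides at ωB97M-V/def2-TZVP//B3LYP-D3(BJ)/def2-SVP in the gas phase came out 24.1 kcal/mol too high.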